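`COC(=O)[C:8]1=[C:6](c2ccccc2)[CH2:3][O:2][C:7](=O)[CH2:5]1>>COC(=O)[C:8]([C:6](c1ccccc1)=[CH2:3])=[CH2:5].O=[C:7]=[O:2]`

`O=[C:7]1[CH2:5][C:8](Cl)=[C:6](c2ccccc2)[CH2:3][O:2]1>>O=[C:7]=[O:2].Cl[C:8](=[CH2:5])[C:6](c1ccccc1)=[CH2:3]`

Each of the two reactions drawn here, read from left to right, is a retro-hetero-Diels-Alder loss of carbon dioxide from a 3,6-dihydro-2-pyranone to a diene.

The two reactants differ at one position: C8 carries a methoxycarbonyl group in the methoxycarbonyl member and a chlorine atom in the chloro member. Every other atom is common to both. Each reactant is a six-membered cyclic ester whose ring runs through C8, C6, C3, O2, C7 and C5 and closes on C8. C8 and C6 are joined by the ring double bond, and C6 carries a phenyl group. C3 and C5 are methylene carbons: C3 stands between C6 and the ring oxygen O2, and C5 between C8 and the carbonyl carbon C7, which also bears the exocyclic oxygen. In both reactions two ring bonds break, C5-C7 and C3-O2, and no pair of atoms unbonded in the reactant becomes bonded. C5-C8 rises to a double bond, C6-C3 rises to a double bond, O2-C7 rises to a double bond, and C8-C6 drops to a single bond. The varied group sits on a reacting atom of the ring: C8 belongs to neither breaking bond, stands next to C5, an end of C5-C7, and has both of its ring bonds changing order. The products are carbon dioxide, made up of C7, O2 and the carbonyl oxygen, and a diene with C5 and C3 as its methylene ends and the varied group on C8.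

Either member's barrier starts from the reactant at its lowest located minimum; the kind of energy and the medium stay the same throughout: electronic energy, in the gas phase; no structure is optimised anew for either level: the geometries are those of B3LYP-D3(BJ)/def2-SVP; gaps of 1.0 kcal/mol or less are left uncalled.

At B3LYP-D3(BJ)/def2-SVP one finds a barrier of 43.8 kcal/mol for the methoxycarbonyl member and of 40.3 kcal/mol for the chloro member; between the two lies a gap of 3.5 kcal/mol, the chloro member being the lower.

At ωB97M-V/def2-TZVP the calculation gives 49.4 kcal/mol for the methoxycarbonyl member and 45.6 kcal/mol for the chloro member; between the two lies a gap of 3.8 kcal/mol, the chloro member being the lower.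

Going from B3LYP-D3(BJ)/def2-SVP to ωB97M-V/def2-TZVP, the barrier of the methoxycarbonyl member moves by +5.6 kcal/mol, that of the chloro member by +5.3 kcal/mol; the gap, the chloro member's barrier less the methoxycarbonyl member's, goes from -3.5 kcal/mol to -3.8 kcal/mol: a move of 0.3 kcal/mol.

For the 387 pairs counted in this class, which 306 reactions make up, the median size of a barrier's move is 5.7 kcal/mol, that of a gap's move 0.6 kcal/mol; 1.3 kcal/mol or less is the move of eight gaps in ten; counted over the 267 pairs whose gap is called at B3LYP-D3(BJ)/def2-SVP: the same order at ωB97M-V/def2-TZVP in 226, the other order in none, too close to call in 41; this pair is among those counted.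

If a further pair of this class is in question, the gap at ωB97M-V/def2-TZVP is usually found within 1.3 kcal/mol of the gap at B3LYP-D3(BJ)/def2-SVP; a single barrier is another matter: its median move, 5.7 kcal/mol, is at least twice the gap's, 0.6 kcal/mol; these numbers are on the change of level alone, not on how true either level is.

With 0.3 kcal/mol, the move of this pair's gap lies within the allowance of 1.3 kcal/mol; the order of the two holds, with the chloro member the lower at B3LYP-D3(BJ)/def2-SVP as at ωB97M-V/def2-TZVP.

How often such an estimate holds was counted on some computed cases of the class; for further cases it may hold less often.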